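Read off the drawing `C/[CH:9]=[C:4](\O)[C:6](C)(C)[CH:7]=O>>C[C@@H:9]([CH:7]=O)[C:4](O)=[C:6](C)C`, the groups at the reacting atoms are a hydroxyl group on C4, a methyl group and a hydrogen on C9, two methyl groups on C6, and a formyl group whose carbon is C7. Its class: steps of two public data sets, computed anew, in which bonds between the same elements form, break and change their order in the same pattern.

What is the reactant? It is an enol: C4 and C9 share the carbon-carbon double bond, and C4 carries the hydroxyl group. C6 stands next to C4 and is a quaternary carbon, bonded to C4, to C7 and to its two methyl groups. C7 is an aldehyde carbon, with one hydrogen and a double bond to oxygen. The reactant holds no ring as drawn.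

Which bonds change? C6-C7 breaks and C7-C9 forms. C6-C4 rises to a double bond and C4-C9 drops to a single bond. No hydrogen atom changes its place, and the hydroxyl group and the carbon-oxygen double bond of the formyl group stay as they are.

Which atoms take part? There are four: C4, C6, C7 and C9. C7 is the atom that passes from C6 to C9, and C4 is the carbon that stands between those two. At the saddle point these reacting atoms form a ring of four atoms.

What is new in the product? The formyl group now stands on C9, which also keeps its methyl group and its hydrogen and is a stereocentre as drawn. C6 bears its two methyl groups and is doubly bonded to C4, which keeps its hydroxyl group, so the product is again an enol.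

Counted from the minimum at the reactant end of the path: electronic energies, gas phase, geometries from B3LYP-D3(BJ)/def2-SVP throughout. This step's barrier reads 48.4 kcal/mol at B3LYP/def2-SVP and 48.5 kcal/mol at B3LYP-D3(BJ)/def2-SVP, a move by +0.1 kcal/mol. Among the 808 steps of its class computed alike the median move is -0.4 kcal/mol; between -1.4 kcal/mol and +0.4 kcal/mol lie eight of ten: this step lies inside that span. The class's median move, -0.4 kcal/mol, is small: what counts on a next step of this class computed alike is the allowance: the barrier at B3LYP/def2-SVP with the median added came within 1.0 kcal/mol of the barrier at B3LYP-D3(BJ)/def2-SVP in eight of ten or more of these steps. This step's own sum, 48.0 kcal/mol, misses its barrier at B3LYP-D3(BJ)/def2-SVP by 0.5 kcal/mol: within the allowance; without the median added the miss is 0.1 kcal/mol; this step is one of the 808 steps counted.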